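Start with the bonds in this step, `CC/[N:4]=[C:8](\C)[N:3](c1ccoc1)[C:2](C)=O>>CC[N:4](/[C:8](C)=[N:3]/c1ccoc1)[C:2](C)=O`: C2-N4 has to form and C2-N3 has to break. Now read the left-hand structure with me. C2 is the carbonyl carbon of an acetyl group, and it is bonded to N3, which also carries the furan ring. N4 carries the ethyl group and is double-bonded to C8. C8 bears a methyl group and links the two nitrogens. So the acetyl group has to travel from N3 to N4 across C8. What happens to the bonds in between? N3-C8 rises to a double bond, and C8-N4 drops to a single bond.

As drawn, from left to right, this step is a 1,3-shift of an acyl group between the two nitrogens of an amidine.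

Three questions are open for you. How high is the saddle point between these two structures? Is "the barrier" of that one saddle point a single number? And where does the step end, relative to where it started?

Before we can talk about heights, you need the convention: what follows is electronic energy at ωB97M-V/def2-TZVP on geometries from B3LYP-D3(BJ)/def2-SVP in the gas phase wherever nothing else is named, with each barrier counted from the reactant at its lowest located minimum. For this saddle point, the calculation gives a barrier of 27.9 kcal/mol in electronic energy above the reactant at its lowest located minimum at ωB97M-V/def2-TZVP//B3LYP-D3(BJ)/def2-SVP in the gas phase.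

What happens when you keep the structures and change the method? Set the methods side by side: on the geometries optimised at B3LYP-D3(BJ)/def2-SVP, the saddle point's and those of the minima on both sides, the barrier in electronic energy above the reactant at its lowest located minimum in the gas phase comes to 25.1 kcal/mol at B3LYP-D3(BJ)/def2-SVP, 29.7 kcal/mol at M06-2X/6-31G(d), 23.1 kcal/mol at PBE0-D3(BJ)/def2-SVP and 27.9 kcal/mol at ωB97M-V/def2-TZVP. Now take the shifts one at a time, starting from the method that produced the geometries. In one direction, in electronic energy in the gas phase, the change from B3LYP-D3(BJ)/def2-SVP to M06-2X/6-31G(d)//B3LYP-D3(BJ)/def2-SVP raises the barrier, counted from the reactant at its lowest located minimum, by 4.6 kcal/mol. In the other direction, in electronic energy in the gas phase, the change from B3LYP-D3(BJ)/def2-SVP to PBE0-D3(BJ)/def2-SVP//B3LYP-D3(BJ)/def2-SVP lowers the barrier, counted from the reactant at its lowest located minimum, by 2.0 kcal/mol.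

So where does the step lead? The step shows a reaction energy of -3.4 kcal/mol in electronic energy between the minima at the two ends of the path at ωB97M-V/def2-TZVP//B3LYP-D3(BJ)/def2-SVP in the gas phase. The same step shows a reaction energy of -4.6 kcal/mol in electronic energy between the minima at the two ends of the path at B3LYP-D3(BJ)/def2-SVP in the gas phase.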